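Notes on this pair, for later.

The 3-pyridyl member: `F[Si:5](F)(F)[CH2:8]/[CH:4]=[CH:2]/c1cccnc1>>F[Si:5](F)(F)[C@@H:2](c1cccnc1)[CH:4]=[CH2:8]`

The dimethoxymethyl member: `COC(OC)/[CH:2]=[CH:4]/[CH2:8][Si:5](F)(F)F>>COC(OC)[C@H:2]([CH:4]=[CH2:8])[Si:5](F)(F)F`

Read from left to right, both reactions drawn here are of one class: each is a 1,3-silyl shift of an allylsilane.

The one change between the two structures is the group on C2. In the 3-pyridyl member that group is a pyridine ring, joined to C2 through a ring carbon that is separated from the ring nitrogen by one further ring carbon. In the dimethoxymethyl member it is a single carbon bearing one hydrogen and two methoxy groups. Everything else in the reactants is shared. C8 is a methylene carrying the trifluorosilyl group, C4 bears one hydrogen and is double-bonded to C2, and C2 bears one hydrogen plus the varied group. The bond changes are also shared: Si5-C2 forms and Si5-C8 breaks. C8-C4 rises to a double bond, and C4-C2 drops to a single bond. The three fluorines stay on Si5. The varied group therefore sits directly on an atom that takes on a new bond, and it stays on C2 throughout. In each product, C2 carries the trifluorosilyl group, the varied group, one hydrogen and C4. C4 and C8 now make up a terminal vinyl group.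

Each structure is the one optimised in the gas phase, with the solvent model added by a single-point calculation; gaps of 1.0 kcal/mol or less are left uncalled; the two barriers have the same kind of zero: the reactant at its lowest located minimum; all barriers here are electronic energies from one level, B3LYP-D3(BJ)/def2-SVP.

For the 3-pyridyl member the barrier in the gas phase is 47.6 kcal/mol, for the dimethoxymethyl member it is 43.9 kcal/mol; the gap is 3.7 kcal/mol, and the lower barrier is the dimethoxymethyl member's.

In a conductor-like polarizable continuum model of toluene the barrier is 46.6 kcal/mol for the 3-pyridyl member and 43.6 kcal/mol for the dimethoxymethyl member, a gap of 3.0 kcal/mol with the dimethoxymethyl member as the lower.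

With the change of medium the 3-pyridyl member's barrier moves by -1.0 kcal/mol and the dimethoxymethyl member's by -0.3 kcal/mol; the gap, the dimethoxymethyl member's barrier less the 3-pyridyl member's, goes from -3.7 kcal/mol to -3.0 kcal/mol: a move of 0.7 kcal/mol.

Among 257 counted pairs that 198 reactions of the class form, a gap moves by 0.2 kcal/mol in the median where a barrier moves by 0.6 kcal/mol (sizes alone), and by 0.5 kcal/mol or less in eight pairs of ten; the order that is called in the gas phase, in 166 pairs, stands in the conductor-like model of toluene in 162, is turned round in none and is too close to call in 4; the count takes in this pair too.

If a further pair of this class is in question, the gap in the gas phase carries over to the conductor-like model of toluene as it is, within 0.5 kcal/mol in eight cases of ten; the barriers themselves move at least twice as far: 0.6 kcal/mol in the median against 0.2 kcal/mol; the 0.5 kcal/mol comes from the spread of the gaps' moves and says nothing of the error of the continuum model.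

Worked on this pair: a move of 0.7 kcal/mol, beyond the allowance of 0.5 kcal/mol; the pair's order holds: the dimethoxymethyl member has the lower barrier in the gas phase and in the conductor-like model of toluene.

How often such an estimate holds was counted on some computed cases of the class; for further cases it may hold less often.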